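In `O=[C:7]1[O:6][C@H:8]2[CH:10]=[CH:4][C@:11]1(Cl)[CH:3]=[C:1]2C1CC1>>O=[C:7]=[O:6].Cl[c:11]1[cH:4][cH:10][cH:8][c:1](C2CC2)[cH:3]1` the bonds that have to break are C11-C7 and C8-O6, and what has to be made is bond order between atoms already joined: C11-C4, C11-C3, C10-C8, C8-C1 and O6-C7. The step drawn here, read from left to right, is a retro-Diels-Alder loss of carbon dioxide from the bicyclic adduct of a 2-pyrone and an alkyne.

What is the reactant, then? It is a bicycle with two bridgehead atoms, C8 and C11, joined by three bridges of two atoms each. One bridge is C10 and C4, linked by a double bond. The second is C1 and C3, also linked by a double bond. The third is the ester group, with its ring oxygen O6 on C8 and its carbonyl carbon C7 on C11. Any two of these bridges make up a six-membered ring.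

What sits at the reacting atoms? C11 carries the chlorine and no hydrogen, while C8 carries one hydrogen. C1 carries the cyclopropyl group, and C3, C4 and C10 carry one hydrogen each. C7 carries the carbonyl oxygen as well as O6.

Now take the changes bridge by bridge. What happens to the ester bridge? C11-C7 breaks, C8-O6 breaks, and O6-C7 rises to a double bond, which gives C7 two double bonds to oxygen: this is the carbon dioxide. And the two carbon bridges? C11-C4, C11-C3, C10-C8 and C8-C1 start as single bonds and gain double-bond character. C4-C10 and C3-C1 start as the drawn double bonds and end as bonds of the new ring.

What is new in the other product? It has a benzene ring, made of C11, C4, C10, C8, C1 and C3, in which the chlorine on C11 and the cyclopropyl group on C1 flank C3.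

Counted from the reactant at its lowest located minimum; in this class one molecule passes through the saddle point; all at B3LYP-D3(BJ)/def2-SVP, geometries and harmonic frequencies too, as an ideal gas at 298.15 K and 1 atm. A Gibbs free energy of activation adds to the electronic barrier the changes in zero-point energy, thermal enthalpy and, times minus the temperature, entropy. 14.8 kcal/mol in electronic energy, 12.8 kcal/mol in free energy: a correction of -2.0 kcal/mol. One molecule keeps its translation and nearly all its rotation: the entropy term alone comes to -0.5 kcal/mol. Over 163 counted reactions of the class: a median of -1.9 kcal/mol, -2.2 kcal/mol to -1.5 kcal/mol for four in five; here it lies inside that range. Taking 1.9 kcal/mol off the electronic barrier of each of these reactions gave the one in free energy to within 0.4 kcal/mol in at least four cases in five: the margin to keep. Here: 12.9 kcal/mol with the median correction, 12.8 kcal/mol by the calculation: 0.1 kcal/mol apart, inside the margin.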